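Notes to self on one dipole, one alkene and four ways to join them. Begin with the drawing. The dipole is `O=C1CC[N+:5](=[CH2:9])[N-:1]1`, a five-membered ring. N1 carries the formal minus charge and sits beside the ring's carbonyl carbon. N5 carries the formal plus charge and is bonded to N1, to a ring methylene and, by a double bond, to the methylene carbon C9. The reacting ends of this molecule are C9 and N1, with N5 as the middle atom. The other molecule is `C=CC[CH:3]=[CH2:4]`. C3 bears one hydrogen and the allyl group, and C4 is the bare methylene end of the same double bond. The second double bond, out at the tip of the allyl group, stays as drawn in all the products.

Now the fork. C3 can go to C9 or to N1, and C4 takes the other end. One choice is `O=C1CC[N+:5](=[CH2:9])[N-:1]1.C=CC[CH:3]=[CH2:4]>>C=CC[C@H:3]1[CH2:9][N:5]2CCC(=O)[N:1]2[CH2:4]1`. Here C9-C3 and N1-C4 form, C9-N5 drops to a single bond, and C3-C4 drops to a single bond. The other choice is `O=C1CC[N+:5](=[CH2:9])[N-:1]1.C=CC[CH:3]=[CH2:4]>>C=CC[C@@H:3]1[N:1]2C(=O)CC[N:5]2[CH2:9][CH2:4]1`. Here C9-C4 and N1-C3 form, C9-N5 drops to a single bond, and C4-C3 drops to a single bond. Either way the product is two five-membered rings sharing the bond between the two nitrogens. Each choice comes in an endo and an exo form, named for the allyl group. That makes four paths: the exo and endo substituted carbon at carbon paths, with C3 on C9, and the exo and endo substituted carbon at nitrogen paths, with C3 on N1.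

What would one guess from the structures alone? The forecaster reasoned that C9 would carry the largest coefficient in the accepting orbital. It reasoned that C4 would carry the largest coefficient in the donating orbital, since the alkyl group on C3 would push density to the far end. The forecaster expected that pairing C9 with C4 would give the better orbital match. It argued that bringing C3 to N1 should also be easier, since the allyl chain would run into the methylene C9 otherwise. The forecaster expected that both substituted carbon at nitrogen paths would sit below both substituted carbon at carbon paths. In each pair the forecaster expected that the endo form would bring the allyl group over the ring and its carbonyl at a cost. It expected that the exo form would leave the chain in open space and should sit below the endo form.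

Unless the sentence names something else, read every energy as electronic energy at ωB97M-V/def2-TZVP on geometries from B3LYP-D3(BJ)/def2-SVP in the gas phase and every barrier as measured from the separated molecules. On the ordering of the four paths, the blind forecast that the barriers would rise in the order the exo substituted carbon at nitrogen path, the endo substituted carbon at nitrogen path, the exo substituted carbon at carbon path and the endo substituted carbon at carbon path holds as far as the calculation tells them apart: in rising order of the barrier in electronic energy above the separated molecules at ωB97M-V/def2-TZVP//B3LYP-D3(BJ)/def2-SVP in the gas phase: the exo substituted carbon at nitrogen path, 8.0 kcal/mol; the endo substituted carbon at nitrogen path, 9.5 kcal/mol; the exo substituted carbon at carbon path, 10.8 kcal/mol, and the endo substituted carbon at carbon path, 11.2 kcal/mol, about the same.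

Now to what each path looks like at its saddle point. Bond orders are Wiberg bond orders in the IAO basis, at B3LYP-D3(BJ)/def2-SVP. The transition state is early in all four paths.

Start with C3 on C9 in the endo form, where the saddle point shows lengths of 2.17 Å for C9-C3 and 2.22 Å for N1-C4 at the transition state of the endo substituted carbon at carbon path. In bond order, C9-C3 has made 41% of its change in bond order, and N1-C4 has made 33% of its change in bond order. Swap the ends and take the exo form: the optimised structure has lengths of 2.19 Å for C9-C4 and 2.31 Å for N1-C3 at the transition state of the exo substituted carbon at nitrogen path. Here C9-C4 has made 38% of its change in bond order, and N1-C3 has made 26% of its change in bond order. Keeping those ends, the endo form comes to lengths of 2.13 Å for C9-C4 and 2.36 Å for N1-C3 at the transition state of the endo substituted carbon at nitrogen path. For this form, C9-C4 has made 42% of its change in bond order, and N1-C3 has made 26% of its change in bond order. Back with C3 on C9, the exo form has lengths of 2.16 Å for C9-C3 and 2.26 Å for N1-C4 at the transition state of the exo substituted carbon at carbon path. On these bonds, C9-C3 has made 40% of its change in bond order, and N1-C4 has made 31% of its change in bond order.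

Now the barriers side by side. The exo substituted carbon at nitrogen path is favoured over the endo substituted carbon at nitrogen path, of the paths computed. In numbers, the barrier in electronic energy above the separated molecules at ωB97M-V/def2-TZVP//B3LYP-D3(BJ)/def2-SVP in the gas phase of the endo substituted carbon at nitrogen path lies 1.5 kcal/mol above that of the exo substituted carbon at nitrogen path. Between the two exo forms, the barrier in electronic energy above the separated molecules at ωB97M-V/def2-TZVP//B3LYP-D3(BJ)/def2-SVP in the gas phase of the exo substituted carbon at nitrogen path lies 2.8 kcal/mol below that of the exo substituted carbon at carbon path. Across all four paths the calculation has a range of 3.2 kcal/mol between the lowest and the highest value of the barrier in electronic energy above the separated molecules at ωB97M-V/def2-TZVP//B3LYP-D3(BJ)/def2-SVP in the gas phase in the series.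

For the products, in rising order of the reaction energy in electronic energy between the separate, relaxed molecules of the two sides at ωB97M-V/def2-TZVP//B3LYP-D3(BJ)/def2-SVP in the gas phase: the endo substituted carbon at nitrogen path, -47.2 kcal/mol, and the exo substituted carbon at nitrogen path, -47.2 kcal/mol, about the same; the endo substituted carbon at carbon path, -45.6 kcal/mol, and the exo substituted carbon at carbon path, -45.6 kcal/mol, about the same. Does the reaction energy go along with the barrier here?

Among the four paths, in every pair that differs in both, the lower barrier in electronic energy above the separated molecules at ωB97M-V/def2-TZVP//B3LYP-D3(BJ)/def2-SVP in the gas phase goes with the lower reaction energy between the separate, relaxed molecules of the two sides; in one further pair the barrier differs though the reaction energy does not.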